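`CC(N)[c:3]1o[n:2][c:1](O)[cH:4]1`

Notes to self on the bond changes. C3-N2 forms, and that is the only new bond; nothing is marked as breaking. The step is `CC(N)[c:3]1o[n:2][c:1](O)[cH:4]1>>CC(N)[C:3]12O[N:2]1[C:1](O)=[CH:4]2`.

Reading the reactant `CC(N)[c:3]1[cH:4][c:1](O)[n:2]o1`: a five-membered ring holding one oxygen, N2, C1, C4 and C3. C1 carries the hydroxyl group, C4 carries a hydrogen, and C3 carries the aminoethyl side chain. N2 and C3 are both attached to the ring oxygen, with no bond between them yet. Once they are joined, the oxygen, N2 and C3 make a three-membered ring, and N2, C1, C4 and C3 make a four-membered ring, the two sharing one edge. That is the bicyclic product `CC(N)[C:3]12[CH:4]=[C:1](O)[N:2]1O2`. In the drawn product the only double bond of the skeleton lies between C1 and C4, and C3 has four single bonds: to the side chain, to the oxygen, to N2 and to C4.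

The saddle point and the minima on both sides of it were optimised at B3LYP-D3(BJ)/def2-SVP in the gas phase. The other two levels are single points on those structures.

Questions to keep open while reading on. How high is the barrier for closing this bicycle? What happens to that number when the dispersion term is taken away and everything else stays? What happens on going to the other level with the triple-zeta basis?

Convention for the energies: what follows is electronic energy at B3LYP-D3(BJ)/def2-SVP in the gas phase wherever nothing else is named, with each barrier counted from the minimum at the reactant end of the path.

Shifts come ahead of the absolute values, starting with the level without the dispersion term: in electronic energy in the gas phase, the change from B3LYP-D3(BJ)/def2-SVP to B3LYP/def2-SVP//B3LYP-D3(BJ)/def2-SVP moves the barrier, counted from the minimum at the reactant end of the path, by 0.1 kcal/mol, which counts as about the same. For the remaining level, in electronic energy in the gas phase, the change from B3LYP-D3(BJ)/def2-SVP to M06-2X/def2-TZVP//B3LYP-D3(BJ)/def2-SVP lowers the barrier, counted from the minimum at the reactant end of the path, by 2.6 kcal/mol.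

Now the barriers themselves, in the same order of levels. At the geometry's own level the calculation gives a barrier of 90.5 kcal/mol in electronic energy above the minimum at the reactant end of the path at B3LYP-D3(BJ)/def2-SVP in the gas phase. The single point with the dispersion term left out yields a barrier of 90.4 kcal/mol in electronic energy above the minimum at the reactant end of the path at B3LYP/def2-SVP//B3LYP-D3(BJ)/def2-SVP in the gas phase. The remaining single point comes out as a barrier of 87.8 kcal/mol in electronic energy above the minimum at the reactant end of the path at M06-2X/def2-TZVP//B3LYP-D3(BJ)/def2-SVP in the gas phase.

Reaction energies get their own paragraph, same order. Between `CC(N)c1cc(O)no1` and `CC(N)C12C=C(O)N1O2` the computed value is a reaction energy of 69.9 kcal/mol in electronic energy between the minima at the two ends of the path at B3LYP-D3(BJ)/def2-SVP in the gas phase. Next stands a reaction energy of 69.8 kcal/mol in electronic energy between the minima at the two ends of the path at B3LYP/def2-SVP//B3LYP-D3(BJ)/def2-SVP in the gas phase. The third entry is a reaction energy of 65.4 kcal/mol in electronic energy between the minima at the two ends of the path at M06-2X/def2-TZVP//B3LYP-D3(BJ)/def2-SVP in the gas phase.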